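Bonds to make and break in `CC(C)(C)[C:2]1=[CH:9][CH2:4][S:5](=O)(=O)[CH2:8]1>>CC(C)(C)[C:2]([CH:9]=[CH2:4])=[CH2:8].O=[S:5]=O`: C4-S5 and C8-S5 break, C4-C9 and C2-C8 each rise to a double bond, and C9-C2 drops to a single bond. The step drawn here, read from left to right, is a cheletropic loss of sulfur dioxide from a 3-sulfolene to a diene.

Start with the reactant, `CC(C)(C)[C:2]1=[CH:9][CH2:4][S:5](=O)(=O)[CH2:8]1`. It is a five-membered ring of four carbons and one sulfur, and going round it gives C2, C9, C4, S5, C8 and back to C2. S5 carries two oxygens, each drawn with a double bond, and is bonded to two ring carbons, C4 and C8. Both of those are methylene carbons with two hydrogens each. The ring double bond is drawn between C2 and C9. C9 has one hydrogen and stands between C2 and C4. C2 has no hydrogen: it carries the tert-butyl group, outside the ring. That group is the one carbon substituent on the ring, and it stands directly on a reacting atom. Its central carbon is bonded to C2 and to three methyl groups.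

The ring is therefore unsymmetrical about S5. C8 is bonded straight to the substituted carbon C2, while C4 is separated from C2 by C9. So the two bonds that break have different neighbours: C8-S5 has C2 with its tert-butyl group next door, and C4-S5 has C9 with its single hydrogen.

Now the right-hand side. The organic product, `[CH2:4]=[CH:9][C:2](=[CH2:8])C(C)(C)C`, is the diene, an open chain of four carbons in the order C8, C2, C9, C4. Its double bonds are C2-C8 and C4-C9, joined through the single bond C9-C2. C8 and C4 are the two methylene ends of the chain, and the tert-butyl group is still on C2, an inner carbon. The other product, `O=[S:5]=O`, is sulfur dioxide: S5 leaves with both of its oxygens. Bookkeeping for the step: one ring opens, one molecule becomes two, and every hydrogen stays on the carbon that had it in the reactant. No new pair of atoms gets joined. All the carbon-carbon connections of the diene are already there in the ring.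

At B3LYP-D3(BJ)/def2-SVP in the gas phase: electronic energies, counted from the minimum at the reactant end of the path; a bond's progress is the share made of its change in Wiberg bond order between the path's two ends. 20.9 kcal/mol up to the saddle point, +3.0 kcal/mol from end to end of the path. The saddle point has C4-S5 at 2.42 Å (bond order 0.30) and C8-S5 at 2.18 Å (bond order 0.43). There the two breaking bonds have come 54% of their way on the mean; in its class, 408 steps computed alike, the median is 54% and eight of ten lie between 50% and 58%: this step lies inside that span. These steps split at their median reaction energy, +1.1 kcal/mol: the half with the lower reaction energies has its saddle points at a median of 54%, the other half at 55%: within a point of each other: in this class the two halves do not part; this step is of the half with the higher reaction energies. Three classes computed alike, in the order of their median reaction energies, each with that median and with the median of how far the bonds have come at its saddle points: 3,848 steps of the kind a Diels-Alder reaction: -34.9 kcal/mol, 35%; 120 steps of the kind a propargyl Claisen-type [3,3]-sigmatropic rearrangement to an allene: -24.9 kcal/mol, 38%; this step's own class, 408 steps: +1.1 kcal/mol, 54%. A next step of this step's class has 4 points to allow for around the class's median: eight of ten or more of its steps keep within that. The def2-SVP basis is too small for the bonds of oxidised sulfur. This step's barrier is better taken from ωB97M-V/def2-TZVP, which on the same geometries gives 35.8 kcal/mol. For steps of this kind ωB97M-V/def2-TZVP puts the reaction energy about 13 kcal/mol higher than B3LYP-D3(BJ)/def2-SVP does, which would make it about +16 kcal/mol for this step. At ωB97M-V/def2-TZVP the median reaction energy for this step's class would be about +14 kcal/mol in place of +1.1 kcal/mol.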